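`C[N:6]=[N+:4]=[N-:1].c1ccc(C[C:2]#[CH:8])nc1`

Look at the groups at the reacting atoms: you have a methyl group on N6 of the azide, a hydrogen on C8 of the alkyne, and on C2 a methylene group that links the alkyne to a pyridine ring, at the ring carbon next to the ring nitrogen: `C[N:6]=[N+:4]=[N-:1].c1ccc(C[C:2]#[CH:8])nc1>>C[n:6]1[n:4][n:1][c:2](Cc2ccccn2)[cH:8]1`. As drawn, from left to right, this step is a 1,3-dipolar cycloaddition of an azide to an alkyne. What stands on the left? Methyl azide, `C[N:6]=[N+:4]=[N-:1]`, is a chain of three nitrogens, N6, N4 and N1, with a formal plus charge on N4 and a formal minus charge on N1. Its partner, `[CH:8]#[C:2]Cc1ccccn1`, is a terminal alkyne, with the triple bond between C2 and C8. And on the right? You find one molecule, `C[n:6]1[cH:8][c:2](Cc2ccccn2)[n:1][n:4]1`, a triazole: a five-membered ring of three nitrogens and two carbons, with no formal charge on any ring atom. Which bonds are new? Two bonds form, N6-C8 and N1-C2, and they close the ring. Which are gone? As drawn, no bond breaks. C8-C2, a triple bond on the left, is a ring bond on the right, and N4-N1 is a ring bond there as well. The class is one in which two molecules become one; both reaction energies are differences between the separate, relaxed molecules of the two sides, product side less reactant side; the level is B3LYP-D3(BJ)/def2-SVP in the gas phase, for geometries and harmonic frequencies too. This step has an electronic reaction energy of -76.0 kcal/mol; with zero-point energy it stands at -70.8 kcal/mol: a correction of +5.2 kcal/mol. Every vibration keeps some energy even at absolute zero, its zero-point energy; two molecules end as one, so free motion has turned into further vibrations, and the product side holds more zero-point energy. Whatever the class, over 22,029 computed steps in which two molecules become one, the largest with 28 non-hydrogen atoms, the corrections centre on a median of +4.5 kcal/mol, with four in five between +3.4 kcal/mol and +5.6 kcal/mol; for a similar step of a class not counted here: add 4.5 kcal/mol to its electronic reaction energy; margin 1.1 kcal/mol. That count is mostly of cycloadditions, though, and a whole class of any kind can lie outside its margin. Among 427 counted steps of this class the median correction is +4.9 kcal/mol; +4.3 kcal/mol to +5.3 kcal/mol holds four in five; this step lies inside that range. For a further step of the class: add 4.9 kcal/mol to its electronic reaction energy to obtain the one with zero-point energy; margin 0.6 kcal/mol, that range's farthest reach from its median; neither margin says how accurate a reaction energy is at this level: each measures the spread of the correction. For this step the count of molecules alone leads to -71.5 kcal/mol, the calculation to -70.8 kcal/mol: a gap of 0.7 kcal/mol, inside the count's margin of 1.1 kcal/mol. By the class's median, -76.0 kcal/mol plus 4.9 kcal/mol, the estimate for this step is -71.1 kcal/mol: a gap of 0.3 kcal/mol to the computed -70.8 kcal/mol, inside the class's margin of 0.6 kcal/mol; on this step the class's rule is the closer of the two.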